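`CC(=O)[C:8](C)=[N+:5]=[N-:6].FC(F)[C:1]#[CH:3]`

Notes to self, reading the drawing first. C8 carries a methyl group and an acetyl group, and it is double-bonded to N5, with N6 at the terminal end of the diazo unit. On the alkyne, C1 bears the difluoromethyl group and C3 bears a single hydrogen. Here is the step as drawn: `CC(=O)[C:8](C)=[N+:5]=[N-:6].FC(F)[C:1]#[CH:3]>>CC(=O)[C@:8]1(C)[N:5]=[N:6][CH:3]=[C:1]1C(F)F`. As drawn, from left to right, this step is a 1,3-dipolar cycloaddition of a diazo compound to an alkyne.

Reading across the arrow, two bonds form: C8-C1 and N6-C3. C8-N5 drops to a single bond. C1-C3 goes from triple on the left to double on the right. The new ring holds five atoms: C8, N5, N6, C3 and C1. On that ring, C8 keeps the methyl and acetyl groups, C1 keeps the difluoromethyl group and C3 keeps its hydrogen. The acetyl group is drawn alike on both sides. The transition state in the calculation is s-trans: the carbonyl oxygen of that group is on the side of its bond to C8 away from the double bond C8-N5.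

Now the path, from the reactant end. A note on terms: by bond order is meant the Wiberg bond order in the IAO basis. And for the energies: barriers are counted from the complex of the two partners; unless something else is named they are given in electronic energy, in the gas phase, at B3LYP-D3(BJ)/def2-SVP.

The atoms to watch are C8 and C1 on one side and N6 and C3 on the other. 1% into the stretch of the path in which the bonds change, the electronic energy at B3LYP-D3(BJ)/def2-SVP in the gas phase stands at 9.2 kcal/mol above the complex of the two partners; C8-C1 is 2.66 Å long (bond order 0.05), N6-C3 is 2.55 Å long (0.06).

Where does the transition state lie? The transition state lies at 36% of the stretch of the path in which the bonds change. How high does the path stand at that point? The calculation finds a 17.5 kcal/mol barrier in electronic energy above the complex of the two partners at B3LYP-D3(BJ)/def2-SVP in the gas phase. Beside it goes a 19.5 kcal/mol barrier in electronic energy above the complex of the two partners at ωB97M-V/def2-TZVP//B3LYP-D3(BJ)/def2-SVP in the gas phase.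

How far have the bond changes come there? Judged by how far the bond changes have come at the transition state, 28% on average (under 40% early, over 60% late), the transition state is early; the per cent of the stretch says where it lies on the way, which is another measure. Which of C8-C1 and N6-C3 has come further at the transition state? At the transition state, N6-C3 and C8-C1 are about equally far along. And along the path, do C8-C1 and N6-C3 change together or one after the other? Along the path C8-C1 and N6-C3 change together. Along the path the bonds change in one stage. Where does each of the two reach half of its change? C8-C1 reaches half of its change at 52% of the stretch of the path in which the bonds change, and N6-C3 reaches half of its change at 53% of that stretch.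

The same two bonds, C8-C1 and N6-C3, are the ones to read next. 52% into the stretch of the path in which the bonds change, the electronic energy at B3LYP-D3(BJ)/def2-SVP in the gas phase stands at 13.2 kcal/mol above the complex of the two partners; C8-C1 is 2.10 Å long (bond order 0.50), N6-C3 is 2.02 Å long (0.54). At 52% of that stretch the path is not yet at its end: the energy there lies 56.6 kcal/mol above the minimum at the product end of the path. The step as a whole comes to a -43.4 kcal/mol reaction energy in electronic energy between the minima at the two ends of the path at B3LYP-D3(BJ)/def2-SVP in the gas phase.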